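The question is how high the barrier of this step lies and what that number counts. The step as drawn is `C[C:10](=[O:5])[C:7](c1cccnc1)=[C:6]=[O:3].CO[C:9]#[CH:2]>>CO[c:9]1[o:5][c:10](C)[c:7](-c2cccnc2)[c:6](=[O:3])[cH:2]1`. In the first partner, C7 carries a pyridine ring and is bonded to two reacting neighbours: the ketene carbon C6, which is double-bonded to O3, and the carbonyl carbon C10, which bears a methyl group and O5. In the second partner, C9 carries a methoxy group and is triple-bonded to C2, which carries one hydrogen. Two bonds form, O5-C9 and C6-C2. O5-C10 and C7-C6 drop to single bonds, C9-C2 drops to a double bond, and C10-C7 rises to a double bond. The product holds a six-membered ring.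

The step drawn here, read from left to right, is a [4+2] cycloaddition of an alpha-oxoketene with an alkyne to a 4H-pyran-4-one.

From these structures one would expect a reactive pair. The forecaster reasoned that the ketene carbon C6 was very electron-poor. It reasoned that the pyridine ring on C7 lowered the ketene frontier orbital, and it reasoned that the methoxy group raised the alkyne donor orbital. The forecaster concluded that both effects would shrink the gap and the barrier. The forecaster judged that the reaction should be strongly downhill. It reasoned that three pi bonds were traded for two new sigma bonds. The relief of the cumulene and the conjugation of the pyranone ring should add to that release.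

In what follows, barriers are counted from the separated molecules; unless something else is named they are given in electronic energy, in the gas phase, at ωB97M-V/def2-TZVP//B3LYP-D3(BJ)/def2-SVP. The calculation gives a barrier in electronic energy above the separated molecules at ωB97M-V/def2-TZVP//B3LYP-D3(BJ)/def2-SVP in the gas phase that comes to 11.0 kcal/mol. The blind forecast of 14.0 kcal/mol for the barrier in electronic energy above the separated molecules at ωB97M-V/def2-TZVP//B3LYP-D3(BJ)/def2-SVP in the gas phase came out 3.0 kcal/mol too high.

Now the kind of energy. Zero-point energy is the vibrational energy that a molecule keeps even at absolute zero. The first correction is this term: going from electronic energy to electronic energy with zero-point energy at B3LYP-D3(BJ)/def2-SVP in the gas phase moves the barrier, counted from the separated molecules, by 0.8 kcal/mol, which counts as about the same. Next in line is enthalpy: going from electronic energy to enthalpy at B3LYP-D3(BJ)/def2-SVP in the gas phase moves the barrier, counted from the separated molecules, by 0.4 kcal/mol, which counts as about the same. Free energy comes next, where the step has a barrier in free energy (harmonic, 1 atm) above the separated molecules at ωB97M-V/def2-TZVP//B3LYP-D3(BJ)/def2-SVP in the gas phase that comes to 24.0 kcal/mol. The low-mode treatment brings a barrier in free energy (low modes after Grimme, 1 atm) above the separated molecules at ωB97M-V/def2-TZVP//B3LYP-D3(BJ)/def2-SVP in the gas phase that comes to 24.8 kcal/mol. With the other standard state the step has a barrier in free energy (harmonic, 1 M) above the separated molecules at ωB97M-V/def2-TZVP//B3LYP-D3(BJ)/def2-SVP in the gas phase that comes to 22.2 kcal/mol. Its low-mode counterpart is a barrier in free energy (low modes after Grimme, 1 M) above the separated molecules at ωB97M-V/def2-TZVP//B3LYP-D3(BJ)/def2-SVP in the gas phase that comes to 22.9 kcal/mol.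

Where does the count begin? The two partners also form a complex, and this minimum at the reactant end of the path is a starting point of its own. Counted from there, the step has a barrier in electronic energy above the complex of the two partners at ωB97M-V/def2-TZVP//B3LYP-D3(BJ)/def2-SVP in the gas phase that comes to 17.9 kcal/mol. In free energy this zero carries a barrier in free energy (harmonic, 1 M) above the complex of the two partners at ωB97M-V/def2-TZVP//B3LYP-D3(BJ)/def2-SVP in the gas phase that comes to 19.9 kcal/mol. Counted from the complex of the two partners the barrier in electronic energy at B3LYP-D3(BJ)/def2-SVP in the gas phase is 7.9 kcal/mol higher than counted from the separated molecules. One caution: in a basis of this size each partner borrows the other's basis functions once the two are close, which lowers the complex and the transition state by a few kcal/mol against the separated molecules (basis-set superposition).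

That leaves the place where the step leads. The step has a reaction energy in electronic energy between the separate, relaxed molecules of the two sides at ωB97M-V/def2-TZVP//B3LYP-D3(BJ)/def2-SVP in the gas phase that comes to -73.0 kcal/mol. The blind forecast of -60.0 kcal/mol for the reaction energy in electronic energy between the separate, relaxed molecules of the two sides at ωB97M-V/def2-TZVP//B3LYP-D3(BJ)/def2-SVP in the gas phase came out 13.0 kcal/mol too high. The path shows a reaction energy in electronic energy between the minima at the two ends of the path at ωB97M-V/def2-TZVP//B3LYP-D3(BJ)/def2-SVP in the gas phase that comes to -65.2 kcal/mol. The calculation also yields a reaction energy in electronic energy between the minima at the two ends of the path at B3LYP-D3(BJ)/def2-SVP in the gas phase that comes to -68.7 kcal/mol.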